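In `COC(=O)C[C@:8]12[N:5]=[N:3][C@H:10]([N:2]=[N:7]1)[CH:6]=[C:4]2C>>COC(=O)C[c:8]1[n:5][n:3][cH:10][cH:6][c:4]1C.[N:2]#[N:7]` the bonds that have to be broken are C8-N7 and N2-C10. As drawn, from left to right, this step is a retro-Diels-Alder loss of dinitrogen from the bicyclic adduct of an azine and an alkyne. Between atoms that stand apart in the reactant, the drawing calls for no new bond. The reactant is a bicyclic molecule with two bridgeheads, C8 and C10, linked by three bridges of two atoms each: N5 doubly bonded to N3, N7 doubly bonded to N2, and C4 doubly bonded to C6. Any two of these bridges and the bridgeheads make a six-membered ring. Bridgehead C8 carries a methylene group that leads to a methyl ester, bridgehead C10 carries a hydrogen, and C4 carries a methyl group. The two bonds that break tie the bridge of N7 and N2 to the bridgeheads, and this bridge departs as dinitrogen, with N2 and N7 triply bonded. What is new in the other product is a pyridazine ring of C8, N5, N3, C10, C6 and C4, with the methylene group on C8 and the hydrogen on C10. Electronic energies in the gas phase, barriers from the reactant at its lowest located minimum; both levels on geometries from B3LYP-D3(BJ)/def2-SVP. From B3LYP-D3(BJ)/def2-SVP to ωB97M-V/def2-TZVP this step's barrier goes from 1.0 kcal/mol to 1.9 kcal/mol: by +0.9 kcal/mol. In its class the 54 steps computed alike have a median move of +0.9 kcal/mol; eight of ten are found in the span from +0.7 kcal/mol to +1.1 kcal/mol: this step lies inside that span. Take what B3LYP-D3(BJ)/def2-SVP gives for the barrier of a next step computed alike, add the class's median, and the result estimates the ωB97M-V/def2-TZVP barrier within an allowance of 0.2 kcal/mol: in eight of ten cases or more a counted step stayed within the allowance. If nothing is added, this step's barrier at B3LYP-D3(BJ)/def2-SVP is 0.9 kcal/mol off the one at ωB97M-V/def2-TZVP; counting the median in, the sum is 1.9 kcal/mol, the distance 0.0 kcal/mol: within the allowance. This step belongs to the 54 steps counted.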